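An amide group and two imine functions sit on or next to the reacting atoms of the step `[H]/N=C\[C:3](=N\[H])[C:7](=[O:9])[NH2:5]>>[O+:9]#[C-:7].[H]/N=C\[C:3](=N\[H])[NH2:5]`. The class of this step gathers steps that start from one molecule, drawn from a public data set and recomputed at one level, in each of which, as here, a carbon-nitrogen bond forms, a carbon-carbon bond breaks, a carbon-nitrogen bond breaks and a carbon-oxygen double bond becomes a triple bond. Membership goes by the changing bonds and by which of them share an atom, not by what else the molecule bears; the largest member has 10 non-hydrogen atoms. The reactant is an open chain. C3 carries a double bond to an imine nitrogen with one hydrogen, a single bond to a second imine unit, in which a carbon with one hydrogen is double-bonded to a nitrogen with one hydrogen, and a single bond to the carbonyl carbon C7. C7 is the carbon of a primary amide: it holds O9 by a double bond and the amino nitrogen N5 by a single bond, and its remaining bond runs to C3. N5 carries two hydrogens, and as drawn it is linked to C3 only through C7. In the step, C7-C3 breaks and C7-N5 breaks, so C7 ends bonded to O9 alone, and C3-N5 forms. At the saddle point C3, C7 and N5 form a three-membered ring, and O9 lies outside it. The step gives two products. One is carbon monoxide, in which C7-O9 rises to a triple bond, drawn with a formal negative charge on C7 and a formal positive charge on O9. The other is an amidine: the new bond C3-N5 puts the amino group on C3, in the place where the carbonyl carbon stood. B3LYP-D3(BJ)/def2-SVP for energies, geometries and harmonic frequencies alike, an ideal gas at 298.15 K and 1 atm; in this class one molecule passes through the saddle point, and barriers count from the minimum at the reactant end of the path. The Gibbs free energy of activation is the electronic barrier plus the changes in zero-point energy and thermal enthalpy, plus the entropy term, which is minus the temperature times the change in entropy. This step has an electronic barrier of 81.8 kcal/mol; in free energy it stands at 79.4 kcal/mol: a correction of -2.4 kcal/mol. The class is counted over 61 steps: their median correction is -2.4 kcal/mol, and four in five of them fall between -3.4 kcal/mol and -1.4 kcal/mol; the step told here lies inside that range. On a further step of the class take 2.4 kcal/mol off the electronic barrier and keep a margin of 1.0 kcal/mol: that held in at least four of five counted steps. Checked on this step itself: 79.4 kcal/mol from the rule, 79.4 kcal/mol from the calculation, a distance of 0.0 kcal/mol, inside the margin.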